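Look at what sits on the reacting atoms in `C[C:4](=[O:6])[CH:8]=[C:5]=N>>[H]/N=[C:5]1\[O:6][C:4](C)=[CH:8]1`: C4 carries a methyl group and is the carbon of a carbonyl group with O6 as its oxygen, C8 next to it bears one hydrogen, and C5 bears a nitrogen that has a hydrogen of its own. The steps of one class all share one pattern of changing bonds between the same elements; in this step a carbon-oxygen bond forms, a carbon-carbon single bond becomes a double bond, a carbon-carbon double bond becomes a single bond and a carbon-oxygen double bond becomes a single bond; the members are steps that start from one molecule, taken from a public data set and computed anew. The sorting looks at the changing bonds and at which of them share an atom, at nothing beyond in the molecule; the members hold up to 9 non-hydrogen atoms.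

What is the reactant, then? You have an open chain in which C4 is joined through C8 to C5, and C5 stands between two double bonds, one to C8 and one to the nitrogen. Which atoms meet? O6 and C5 do, with C4 and C8 lying between them along the chain. C5-O6 forms. C8-C5 drops to a single bond, C4-C8 rises to a double bond, and C4-O6 drops to a single bond. At the saddle point the reacting atoms form a ring of four atoms.

And what do you get? The product has a new four-membered ring, in which O6 now bears two carbons, C4 and C5, while C5 holds O6, C8 and the nitrogen outside the ring.

Electronic energies in the gas phase, barriers from the minimum at the reactant end of the path; both levels on geometries from B3LYP-D3(BJ)/def2-SVP. This step's barrier reads 26.3 kcal/mol at M06-2X/def2-TZVP and 24.0 kcal/mol at ωB97M-V/def2-TZVP, a move by -2.3 kcal/mol. In its class, 123 steps computed alike, the same change comes to -2.5 kcal/mol in the median and to between -3.0 kcal/mol and -2.0 kcal/mol in eight of ten: this step lies inside that span. Take the barrier at M06-2X/def2-TZVP of a next step computed alike and add the median of its class; the barrier at ωB97M-V/def2-TZVP should lie within 0.5 kcal/mol of that: in the class itself that held for eight of ten or more of the steps. Left as it stands, this step's 26.3 kcal/mol at M06-2X/def2-TZVP lies 2.3 kcal/mol from its barrier at ωB97M-V/def2-TZVP; adding the median gives 23.8 kcal/mol and leaves 0.2 kcal/mol: within the allowance. The 123 steps counted include this step.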